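In `COC(OC)[C@@H]1C[C@H:2]2[N:9]=[N:7][C@:6]1(C)[N:8]=[N:4]2>>COC(OC)[C@@H]1C[CH:2]=[N:9][N:7]=[C:6]1C.[N:4]#[N:8]` the reacting carbons are C2 and C6: C6 bears a methyl group and C2 a hydrogen, the ring carbon next to C6 bears a dimethoxymethyl group, and a methylene group stands next to C2. The step drawn here, read from left to right, is a retro-Diels-Alder loss of dinitrogen from the bicyclic adduct of an azine and an alkene. The reactant `COC(OC)[C@@H]1C[C@H:2]2[N:9]=[N:7][C@:6]1(C)[N:8]=[N:4]2` is a bicycle with C2 and C6 as its bridgeheads, joined by three bridges of two atoms each: the two carbons, N9-N7 and N8-N4, both nitrogen bridges drawn with a double bond. C2 holds N4 and N9, and C6 holds N8 and N7. Two bonds break, C6-N8 and N4-C2, and the N8-N4 bridge departs as dinitrogen, `N#N`, drawn with a triple bond. What remains is `COC(OC)[C@@H]1C[CH:2]=[N:9][N:7]=[C:6]1C`, a single six-membered ring. C6-N7 rises to a double bond, C2-N9 rises to a double bond, and N9-N7 drops to a single bond, which gives C6 a methyl group and a double bond to nitrogen, and C2 a hydrogen and a double bond to nitrogen. Electronic energies in the gas phase, barriers from the reactant at its lowest located minimum; both levels on geometries from B3LYP-D3(BJ)/def2-SVP. Between B3LYP-D3(BJ)/def2-SVP and B3LYP-D3(BJ)/def2-TZVP this step's barrier moves by -1.2 kcal/mol: from 10.4 kcal/mol to 9.2 kcal/mol. The class's own record, 376 steps computed alike: a median move of -1.3 kcal/mol, eight of ten from -1.5 kcal/mol to -1.1 kcal/mol: this step lies inside that span. To estimate the barrier at B3LYP-D3(BJ)/def2-TZVP of a next step computed alike, take its barrier at B3LYP-D3(BJ)/def2-SVP, add the median of the class and keep 0.2 kcal/mol as allowance; eight of ten or more of the counted steps lay inside. Left as it stands, this step's 10.4 kcal/mol at B3LYP-D3(BJ)/def2-SVP lies 1.2 kcal/mol from its barrier at B3LYP-D3(BJ)/def2-TZVP; with the median added the sum reads 9.1 kcal/mol and misses by 0.1 kcal/mol: within the allowance. The 376 steps counted include this step.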